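I start with what is drawn. One molecule is `C[CH:8](C)/[N:5]=[CH:2]\O`. C8 carries two methyl groups, H8 and N5. N5 is doubly bonded to C2. C2 carries a hydroxyl group and one hydrogen. The other molecule is `[O:1]=[CH2:7]`, a carbonyl group with O1 on the methylene carbon C7 and nothing else attached.

Now the product, `C[C:8](C)=[N:5][CH:2](O)[CH2:7][OH:1]`. I compare it atom by atom. C2 is joined to C7 there, so C2-C7 forms. The former H8 sits on O1, so O1-H8 forms. C8 has given up that hydrogen, so C8-H8 breaks. Two bonds form and one breaks. I go on to the multiple bonds. C2-N5 drops to a single bond. C8-N5 rises to a double bond. C7-O1 drops to a single bond. The hydroxyl group on C2 and the two methyl groups on C8 stay where they are.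

I trace the reacting atoms in a loop: C8, H8, O1, C7, C2, N5, and back to C8. At the saddle point the reacting atoms form a ring of six atoms. I commit to that as the step.

The saddle point and the minima on both sides were optimised at B3LYP-D3(BJ)/def2-SVP. Every other level is a single point on those geometries. Before any energy I fix the convention: energies are given in electronic energy at B3LYP-D3(BJ)/def2-SVP in the gas phase, unless something else is named, and a barrier is counted from the separated molecules.

How high is the barrier at the geometry's own level? What does each of the other levels give for this saddle point? I take the levels one name after another, and on the geometries optimised at B3LYP-D3(BJ)/def2-SVP, the saddle point's and those of the minima on both sides, the barrier in electronic energy above the separated molecules in the gas phase comes to 29.5 kcal/mol at B3LYP-D3(BJ)/def2-SVP, 34.5 kcal/mol at B3LYP/def2-SVP, 35.9 kcal/mol at M06-2X/def2-TZVP and 38.3 kcal/mol at ωB97M-V/def2-TZVP.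

What does the dispersion term do here? In the calculation, at B3LYP-D3(BJ)/def2-SVP, in electronic energy, the D3(BJ) dispersion term lowers the barrier, counted from the separated molecules, by 5.0 kcal/mol.

Next come the shifts against the geometry's own level, in the same order of levels. For this saddle point, going from B3LYP-D3(BJ)/def2-SVP to M06-2X/def2-TZVP//B3LYP-D3(BJ)/def2-SVP, in electronic energy in the gas phase, raises the barrier, counted from the separated molecules, by 6.4 kcal/mol. For the remaining level, going from B3LYP-D3(BJ)/def2-SVP to ωB97M-V/def2-TZVP//B3LYP-D3(BJ)/def2-SVP, in electronic energy in the gas phase, raises the barrier, counted from the separated molecules, by 8.9 kcal/mol.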